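What does it do to a cycloaddition when the cyano group on the alkene is exchanged for a nitro group and everything else stays as it is? Let us set the two cases up. The diene is `C1=CC2(C=C1)CC2` in both. Its partner is `C=CC#N` in the cyano member and `C=C[N+](=O)[O-]` in the nitro member. With labels on the reacting atoms the cyano reaction is `C1CC12[CH:7]=[CH:5][CH:8]=[CH:6]2.N#C[CH:3]=[CH2:2]>>N#C[C@H:3]1[C@@H:6]2C3(CC3)[C@@H:7]([CH:5]=[CH:8]2)[CH2:2]1`. You see two new bonds, C7-C2 and C6-C3, and the reacting atoms form a ring of six atoms at the transition state, endo in both members.

Where does the changed group sit? It sits on C3, an atom that itself takes up a new bond. C2, the methylene end of the alkene, carries only hydrogens. That leaves you with questions. How high is each barrier? What happens to the bond at the substituted carbon? Where does each step end?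

A word on the convention: what follows is electronic energy at ωB97M-V/def2-TZVP on geometries from B3LYP-D3(BJ)/def2-SVP in the gas phase wherever nothing else is named, with each barrier counted from the separated molecules. In the calculation, from the cyano member to the nitro member the barrier in electronic energy above the separated molecules at ωB97M-V/def2-TZVP//B3LYP-D3(BJ)/def2-SVP in the gas phase goes down by 4.1 kcal/mol, from 15.2 kcal/mol to 11.1 kcal/mol.

Now to the two transition states, bond by bond. The group stands on C3. The bond to ask about at once is C6-C3. How long is it in each case? In the optimised structures, C6-C3 at the transition state of the cyano member, 2.37 Å, is shorter than that bond at the transition state of the nitro member, 2.41 Å.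

How does it stand beside its neighbour within one member? For the cyano case, C7-C2 at the transition state of the cyano member, 2.06 Å, is shorter than C6-C3, 2.37 Å. For the nitro case, C7-C2 at the transition state of the nitro member, 2.04 Å, is shorter than C6-C3, 2.41 Å.

Lengths are one gauge of a bond and bond orders are another, and here by bond order is meant the Wiberg bond order in the IAO basis, at B3LYP-D3(BJ)/def2-SVP. By that gauge, C7-C2 is further along than C6-C3 at the transition state of the nitro member. What stays put between the two? The computed finding is that the two members are about the same in the C7-C2 distance, the share of its change in bond order that C7-C2 has made and the share of its change in bond order that C6-C3 has made, all at the transition state. As for the place on the path, the transition state is early in both members.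

Where does each step end? On the product side, the reaction energy in electronic energy between the separate, relaxed molecules of the two sides at ωB97M-V/def2-TZVP//B3LYP-D3(BJ)/def2-SVP in the gas phase for the nitro member, -31.3 kcal/mol, is lower than that for the cyano member, -28.8 kcal/mol.

One more look, this time at the energies that belong to the geometries themselves: the barrier in electronic energy above the separated molecules at B3LYP-D3(BJ)/def2-SVP in the gas phase for the nitro member, 5.3 kcal/mol, is lower than that for the cyano member, 10.2 kcal/mol.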